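Methyl member: `C[Si](C)(C)[N:7]=[N+:9]=[N-:2].C[C:1](C)=[CH2:4]>>C[Si](C)(C)[N:7]1[N:9]=[N:2][CH2:4][C:1]1(C)C`

Cyano member: `C[Si](C)(C)[N:7]=[N+:9]=[N-:2].C[C:1](C#N)=[CH2:4]>>C[Si](C)(C)[N:7]1[N:9]=[N:2][CH2:4][C@@:1]1(C)C#N`

As drawn, from left to right, either reaction is a 1,3-dipolar cycloaddition of an azide to an alkene.

One swap separates the two: C1 of the alkene carries two methyl groups in the methyl member, and in the cyano member one of those methyl groups is a cyano group. That group sits directly on C1, an atom that takes on a new bond. The azide is trimethylsilyl azide in both: a silicon atom with three methyl groups, bonded to N7 of the chain N7, N9, N2, with a formal positive charge on N9 and a formal negative charge on N2. The alkene is isobutene in the methyl member and methacrylonitrile in the cyano member; in each, C4 is the methylene end of the double bond to C1. Two bonds form: N7-C1 and N2-C4. As drawn, C1-C4 drops to a single bond and N7-N9 drops to a single bond. The products are triazolines, five-membered rings running N7, N9, N2, C4, C1, with a double bond between N9 and N2 and no formal charges left. Silicon stays on N7, C4 is a ring methylene, and C1 holds two methyl groups in the methyl member, and a methyl and a cyano group in the cyano member, where it is drawn as a stereocentre.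

At 1.0 kcal/mol or less a gap counts as too close to call; every barrier below is an electronic energy in the gas phase; both members' barriers are counted from the separated molecules; the geometries come from B3LYP-D3(BJ)/def2-SVP for both levels.

The methyl member comes to a barrier of 18.0 kcal/mol at B3LYP-D3(BJ)/def2-SVP, the cyano member to one of 14.4 kcal/mol; the cyano member's is the lower by 3.6 kcal/mol.

The barriers at B3LYP-D3(BJ)/def2-TZVP are 22.3 kcal/mol for the methyl member and 19.3 kcal/mol for the cyano member; the gap is 3.0 kcal/mol, and the lower barrier is the cyano member's.

With the change of level the methyl member's barrier moves by +4.3 kcal/mol and the cyano member's by +4.9 kcal/mol; taken as the cyano member's barrier less the methyl member's, the gap is -3.6 kcal/mol at B3LYP-D3(BJ)/def2-SVP and -3.0 kcal/mol at B3LYP-D3(BJ)/def2-TZVP, a move of 0.6 kcal/mol.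

For the 490 pairs counted in this class, which 505 reactions make up, the sizes of the moves have these medians: 4.1 kcal/mol for a barrier, 0.5 kcal/mol for a gap; for eight of ten gaps the move is 1.0 kcal/mol or less; 278 of the pairs have a gap that is called at B3LYP-D3(BJ)/def2-SVP: at B3LYP-D3(BJ)/def2-TZVP the order is kept in 234 of these, turned round in none and too close to call in 44; this pair is one of those counted.

Turning to a further pair of the class, what the gap is at B3LYP-D3(BJ)/def2-SVP serves as the estimate at B3LYP-D3(BJ)/def2-TZVP, and eight of ten stay within 1.0 kcal/mol of that; against a gap's 0.5 kcal/mol, a barrier's own median move is 4.1 kcal/mol: twice as much or more; these numbers leave aside how near either level comes to the truth.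

Here the gap moves by 0.6 kcal/mol, which is within the allowance of 1.0 kcal/mol; and the order stands: the lower barrier is the cyano member's at B3LYP-D3(BJ)/def2-SVP and at B3LYP-D3(BJ)/def2-TZVP.

How often such an estimate holds was counted on some computed cases of the class; for further cases it may hold less often.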